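On seeing `[H]/N=[CH:7]/[O:1][NH:4]C` beside `[H]/N=[CH:7]/[N@@H+:4](C)[O-:1]`, the forecaster thought of a shift of one carbon between two neighbouring atoms. As drawn, C7 is bonded to O1, and O1 is bonded to N4, which carries a methyl group and a hydrogen. In the product C7 is bonded to N4, and the oxygen-nitrogen bond is still there. The bond C7-O1 breaks and the bond N4-C7 forms. The product as drawn carries a formal positive charge on N4 and a formal negative charge on O1.

What would a reader without a computer make of that? The forecaster reasoned that C7 would have to bridge O1 and N4 in a tight three-centre arrangement. It reasoned that a charge-separated product should be poorly stabilised with no medium around it, so that the product should lie above the reactant. From that the forecaster inferred a transition state that would be late. The forecaster thought the imine nitrogen next to C7 could take up electron density from the migrating carbon, which should ease the climb compared with a plain alkyl migration. The forecaster argued that the small three-centre geometry and the stretching of a strong carbon-oxygen bond would both keep the barrier up. The methyl group on N4 was thought to help the forming positive nitrogen, but the forecaster judged that it could not make good the separation of charge. For the geometry, the forecaster expected the breaking bond to be stretched considerably, and it expected the forming bond to be already fairly short.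

Which of these points can be checked, and with what? The geometry comes first. What has to be known is the distance from the migrating carbon to the nitrogen that receives it. The optimised saddle point has N4-C7 measuring 1.56 Å at the transition state, and the same bond ends as N4-C7 measuring 1.47 Å at the product end of the path. On that distance, the blind forecast of 1.80 Å for N4-C7 at the transition state is 0.24 Å longer than the calculated value.

The next thing to know is the distance from that carbon to the oxygen. The bond starts as C7-O1 measuring 1.36 Å at the reactant end of the path, and the saddle point shows C7-O1 measuring 1.62 Å at the transition state. The forecast of 1.95 Å for C7-O1 is 0.33 Å longer than the calculated value.

Lengths alone do not say how much bonding is present, and a second kind of quantity is needed. A word on definitions: the charges are IAO charges and the bond orders are of Wiberg's kind, in the IAO basis, at B3LYP-D3(BJ)/def2-SVP. In these terms the saddle point carries an N4-C7 bond order of 0.68 at the transition state and a C7-O1 bond order of 0.55. How far along is each bond on its own scale? For the forming bond, N4-C7 has covered 75% of the way to its product bond order; for the breaking bond, C7-O1 has covered 54% of the way to its product bond order. Set side by side, at the transition state, C7-O1 is less advanced than N4-C7. Averaged over both, the two forming and breaking bonds have made 64% of their change in bond order on average at the transition state, and the analysis assigns a synchronicity of 0.84 at the transition state. As for the course of the path, along the path the bonds change in one stage. Concerning the place of the saddle point between the two minima, the blind forecast that the transition state would be late holds: the transition state is late.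

Where does the charge go on the way up? The nitrogen has -0.23 e on N4 at the reactant end of the path and 0.02 e on N4 at the transition state. The oxygen has -0.27 e on O1 at the reactant end of the path and -0.44 e on O1 at the transition state. The carbon has 0.22 e on C7 at the reactant end of the path and 0.23 e on C7 at the transition state.

Only now does the question of energy arise, and it needs a convention: energies are given in electronic energy at ωB97M-V/def2-TZVP//B3LYP-D3(BJ)/def2-SVP in the gas phase, unless something else is named, and a barrier is counted from the minimum at the reactant end of the path. How do the two ends of the path stand to each other? The calculation finds a reaction energy in electronic energy between the minima at the two ends of the path at ωB97M-V/def2-TZVP//B3LYP-D3(BJ)/def2-SVP in the gas phase that comes to 24.4 kcal/mol. How high is the saddle point, and does the answer depend on the functional? To that, on the geometries optimised at B3LYP-D3(BJ)/def2-SVP, the saddle point's and those of the minima on both sides, the barrier in electronic energy above the minimum at the reactant end of the path in the gas phase comes to 43.8 kcal/mol at B3LYP-D3(BJ)/def2-SVP, 41.5 kcal/mol at M06-2X/def2-TZVP and 42.5 kcal/mol at ωB97M-V/def2-TZVP. With the height settled, the blind forecast of 38.0 kcal/mol for the barrier in electronic energy above the minimum at the reactant end of the path at ωB97M-V/def2-TZVP//B3LYP-D3(BJ)/def2-SVP in the gas phase lies 4.5 kcal/mol under the calculated value.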